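The bonds at stake belong to this step, which joins an aryl group and methyl acrylate on palladium: `[Pd+:1]<-1<-2(<-[P:5](C)(c3c([P:2]2(C)C)cccc3)C)(<-[CH:3](C(=O)OC)=[CH2:4]1)[c:6]1cc2nc(C(=O)Nc3c(C(F)(F)F)cccc3)sc2cc1>>[Pd+:1]<-1<-2<-3(<-[P:5](c4c([P:2]3(C)C)cccc4)(C)C)[C@@H:3](C(OC)=O)[CH2:4][c:6]32[cH]1c1nc(sc1cc3)C(Nc1c(cccc1)C(F)(F)F)=O`

In the drawing C6-C4 forms while Pd1-C4 breaks and Pd1-C6 loosens. Structures and energies were produced by OrbMol v2, which is a neural network potential. Arrows mark ligand atoms that lend electrons to the metal, and neighbouring carbons with arrows are held side-on as one unit. The step is an insertion of an alkene into a bond between cationic palladium and an aryl carbon. In the starting complex Pd1 holds bis(dimethylphosphino)benzene, whose phosphorus atoms P2 and P5 both sit on Pd1 and on one benzene ring. The aryl carbon C6 belongs to a benzothiazole whose carboxamide nitrogen bears a phenyl ring with a trifluoromethyl group, and the alkene sits on Pd1 through C3, which carries the methyl ester, and through the terminal C4. The system carries one positive charge, with no counterion. At the start C6 stands across Pd1 from P5, at the end C3 from P2, and no rearranged form was computed. At the start the alkene already lies near the plane of the other ligands, and the cost of turning it from an upright form is not counted. In the end form C4 is a methylene group between C3 and C6, and C3 carries the ester and Pd1. The ring that moved stays on Pd1 at the end, side-on through C6 and its neighbour.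

The forecaster saw the structures, the type of step, the method and a remark on the start, and no number. The forecaster took the cation to be square-planar, held by an electron-rich diphosphine with a tight bite, and reasoned that the strong donors and the positive charge should push the aryl group to migrate readily. The methyl groups on phosphorus looked small, so it set aside any steric cost. It placed the aryl on the unsubstituted end of the alkene and the metal on the carbon with the ester, the sense it favoured for an electron-poor alkene, and it reckoned that the loss of back-donation from metal to alkene still had to be paid for. The forecaster judged that the electron-withdrawing benzothiazole carboxamide would make the aryl a little less nucleophilic and raise the barrier somewhat, which left a moderate figure. For the saddle it pictured a tight cyclic arrangement in which the aryl kept contact with the metal through its pi system, so the metal-aryl distance should stretch only slightly. It weighed the product as trading a metal-alkene and a metal-aryl bond for a carbon-carbon and a metal-alkyl bond, with the vacant site only partly filled by the side-on ring, a contact weaker than chelation by the carbonyl, and it judged the release of energy moderate.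

The calculation begins with the carbon pair that joins. In the first minimum C6-C4 is 2.70 Å, at the transition state 2.08 Å, in the second minimum 1.52 Å; the forecast of 2.03 Å for C6-C4 at the transition state was 0.05 Å too short. Pd1-C6 is 2.06 Å in the first minimum and 2.12 Å at the transition state; for Pd1-C6 at the transition state the forecast came to 2.13 Å, 0.01 Å too long. At the transition state Pd1-C4 is 2.30 Å; it is 2.34 Å in the first minimum and 2.72 Å in the second minimum. Pd1-C3 is 2.15 Å at the saddle point and 2.11 Å in the second minimum, and C3-C4 is 1.36 Å in the first minimum, 1.42 Å in the transition structure and 1.53 Å in the second minimum. The phosphorus contacts follow. Pd1-P5 is 2.34 Å in the first minimum, 2.28 Å in the transition structure and 2.23 Å in the second minimum. At the transition state Pd1-P2 reads 2.29 Å; it is 2.25 Å in the first minimum and 2.34 Å in the second minimum. OrbMol v2 was fitted to ωB97M-V/def2-TZVPD, and a small network taught at that level on similar steps corrected its electronic energies. The angle C6-Pd1-C3 is 105° in the first minimum and 92° in the transition state. The measure is gas-phase electronic energy, from the starting form. The path crosses a saddle point 5.7 kcal/mol above the start, which leaves 30.2 kcal/mol for the reverse step. A single initial conformer lies behind the barrier. The guess for the barrier, 14.5 kcal/mol, turned out 8.8 kcal/mol too high. The end lies 24.5 kcal/mol below the start, and the forecast of -14.0 kcal/mol for end minus start lay 10.5 kcal/mol too high.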